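Take a look at the reaction as drawn: `[Cl:9][C:5][Cl:1].C1COC(C[C:7]#[CH:2])O1>>C1COC(C[C:7]2=[CH:2][C@@:5]2([Cl:9])[Cl:1])O1`. What sits on the reacting atoms? Start with C5, the carbene carbon of `[Cl:9][C:5][Cl:1]`: it carries two chlorines, Cl9 and Cl1, and these are its only substituents. Now turn to the alkyne `[CH:2]#[C:7]CC1OCCO1`. Its two reacting carbons are C2 and C7, and you can tell them apart at once. C2 is the terminal carbon and carries one hydrogen. C7 carries a methylene group. What lies next to that methylene group? A ring carbon flanked by two oxygens. That carbon belongs to a five-membered ring, made up of two oxygens, two methylene carbons and the ring carbon that holds the side chain. This ring stands one atom away from C7 at its nearest carbon's neighbour, the methylene group, and it appears unchanged on the right-hand side.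

As drawn, from left to right, this step is an addition of a singlet carbene to an alkyne (a cyclopropene forms).

So what happens between the labelled atoms? Count the new bonds. C5 is drawn with two bonds on the left, both to chlorine, and with four on the right. The new bond C5-C2 forms, and the new bond C5-C7 forms in the same step, so the carbene carbon ends up joined to both alkyne carbons. That makes two bonds that form. And what about the bond between the alkyne carbons? C2-C7, drawn as a triple bond in `[CH:2]#[C:7]CC1OCCO1`, drops to a double bond in `[Cl:9][C:5]1([Cl:1])[CH:2]=[C:7]1CC1OCCO1`. What breaks? As drawn, nothing does: every atom of the two partners is still in place on the right. The product holds a three-membered ring. Its atoms are C5, C2 and C7. Where do the groups end up? Cl9 and Cl1 both stay on C5, which is now the saturated corner of that ring. The hydrogen stays on C2. The methylene group stays on C7, and it still links the ring of the product to the five-membered ring with its two oxygens.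

Counted from the complex of the two partners, the energies are electronic, at B3LYP-D3(BJ)/def2-SVP in the gas phase; how far a bond has come is measured by the share made of its change in Wiberg bond order from end to end of the path. The step has a barrier of 1.1 kcal/mol and a reaction energy of -64.5 kcal/mol. The saddle point has C5-C2 at 2.24 Å (bond order 0.26) and C5-C7 at 2.72 Å (bond order 0.18). The 45 steps of its class, computed alike, have a median of 26% for how far the two forming bonds have come at the saddle point, and eight of ten lie between 18% and 31%; here it is 18% on the mean: this step lies at the lower edge of that span. Halved at the median of their reaction energies, -66.8 kcal/mol, these steps show a median of 26% at the saddle points of the more downhill half and of 24% in the other half: in this class the two halves do not part clearly; this step is of the less downhill half. Its class beside two others computed alike, in the order of their median reaction energies; each gives that median and the median of how far the bonds have come at the saddle points: this step's class, 45 steps: -66.8 kcal/mol, 26%; a 1,3-dipolar cycloaddition of a nitrone to an alkene, 415 steps: -20.9 kcal/mol, 39%; an ester pyrolysis (syn elimination of an acid from a carboxylic or carbonic ester), 54 steps: +9.6 kcal/mol, 53%.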